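`[CH:6]#[N+:2][NH-:1].CC(C)([N+](=O)[O-])[CH:9]=[O:4]`

Bonds to make, C6-O4 and N1-C9, in `[CH:6]#[N+:2][NH-:1].CC(C)([N+](=O)[O-])[CH:9]=[O:4]>>CC(C)([N+](=O)[O-])[C@H:9]1[NH:1][N:2]=[CH:6][O:4]1`. As drawn, from left to right, this step is a 1,3-dipolar cycloaddition of a nitrile imine to a carbonyl group. On the left stands the nitrile imine `[CH:6]#[N+:2][NH-:1]`, a chain of three atoms. C6 carries one hydrogen and a triple bond to N2, N2 has the formal plus charge, and N1 has the formal minus charge and one hydrogen. Its partner, `CC(C)([N+](=O)[O-])[CH:9]=[O:4]`, is an aldehyde. C9 carries one hydrogen, a double bond to O4, and a carbon bearing two methyl groups and the nitro group. On the right stands `CC(C)([C@H:9]1[NH:1][N:2]=[CH:6][O:4]1)[N+](=O)[O-]`, a five-membered ring of two carbons, two nitrogens and one oxygen. C6-O4 is a new bond, and N1-C9 is the new bond that closes the ring. C6-N2 drops to a double bond. O4-C9 drops to a single bond. No bond of the drawing breaks outright. N1 and N2 carry no formal charge on this side. O4 lies between C6 and C9 in the ring. C6 holds O4, N2 and its hydrogen. C9 holds O4, N1, its hydrogen and the substituted carbon, and it is drawn as a stereocentre with one defined configuration.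

Reaction energies are differences between the separate, relaxed molecules of the two sides; the two levels differ in how the energy is computed, not in the structures: the geometries are those of B3LYP-D3(BJ)/def2-SVP; the comparison is of electronic energies in the gas phase. For this step the calculation gives a reaction energy of -47.6 kcal/mol at B3LYP/def2-SVP and of -53.6 kcal/mol at B3LYP-D3(BJ)/def2-SVP: the reaction energy shifts by -6.0 kcal/mol. Over 67 counted steps of this class, the shift has a median of -6.0 kcal/mol, eight of ten from -8.0 kcal/mol to -4.3 kcal/mol; among those counted, this step lies inside that span. With a further step of this class in hand, the reaction energy at B3LYP-D3(BJ)/def2-SVP is estimated as the one at B3LYP/def2-SVP less 6.0 kcal/mol, usually to within 2.0 kcal/mol, as far as that span reaches from the median; such a margin covers the move from one level to the other and says nothing of the error left at the second. On this step -47.6 kcal/mol less 6.0 kcal/mol gives -53.6 kcal/mol, which is the value computed at B3LYP-D3(BJ)/def2-SVP to the tenth.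

How often such an estimate holds was counted on some computed cases of the class; for further cases it may hold less often.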